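The bonds to be made and broken can be read from the reaction as drawn, `CC(=O)c1cc[n:4]cc1.C[C:6](=[O:9])[O:3][OH:5]>>CC(=O)c1cc[n+:4]([O-:5])cc1.C[C:6]([OH:9])=[O:3]`: N4-O5 and H5-O9 form, while O5-H5 and O5-O3 break. As drawn, from left to right, this step is an oxidation of a pyridine at nitrogen to its N-oxide by a peracid. In the peracid `C[C:6](=[O:9])[O:3][OH:5]`, O5 stands between O3 and H5, and C6 carries both O3 and O9. In the acid `C[C:6]([OH:9])=[O:3]`, the former H5 sits on O9; O3-C6 rises to a double bond and C6-O9 drops to a single bond. The ring nitrogen N4 of `CC(=O)c1cc[n:4]cc1` is bonded to two ring carbons and to no oxygen. In `CC(=O)c1cc[n+:4]([O-:5])cc1` it carries O5 and a formal positive charge, and O5 carries a formal negative charge. Three of the four bonds named end on O5, and H5 stands in two of them, O5-H5 and H5-O9. Open at this stage are the height of the path, the place of its transition state and the order in which the bonds change.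

Throughout, the bond orders are of Wiberg's kind, in the IAO basis and the charges are IAO charges. The level is B3LYP-D3(BJ)/def2-SVP in the gas phase, the energies are given in electronic energy and a barrier is counted from the complex of the two partners, unless something else is named.

Look to N4-O5 and O5-O3, the two bonds on O5 between heavy atoms: the point at 4% of the stretch of the path in which the bonds change has an electronic energy at B3LYP-D3(BJ)/def2-SVP in the gas phase of 18.0 kcal/mol above the complex of the two partners, with 2.13 Å for N4-O5 (bond order 0.12), 1.74 Å for H5-O9 (0.10), 0.99 Å for O5-H5 (0.74), 1.54 Å for O5-O3 (0.84).

Where does the transition state lie on this stretch? 46% of the stretch of the path in which the bonds change lies before the transition state. The climb to it comes out as a barrier of 26.7 kcal/mol above the complex of the two partners, in electronic energy at B3LYP-D3(BJ)/def2-SVP in the gas phase. Beside that stands a barrier of 32.3 kcal/mol above the complex of the two partners, in electronic energy at ωB97M-V/def2-TZVP//B3LYP-D3(BJ)/def2-SVP in the gas phase. The path runs in one stage.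

How far have the bonds changed at that saddle point? The four forming and breaking bonds have made 30% of their change in bond order at the transition state, on average: by that measure (under 40% early, over 60% late) it is early; where it lies on the way, in per cent of the stretch, is another measure.

How does O5-H5 stand against the other bonds there? At the transition state, N4-O5 is further along than O5-H5, and O5-O3 is further along than O5-H5 at the transition state. In the same comparison, at the transition state, O5-H5 is less advanced than H5-O9.

Do the bonds change together, or one after the other? Along the path O5-O3 changes before O5-H5, and along the path O5-H5 lags behind N4-O5. For the new bond to H5, along the path H5-O9 lags behind O5-O3, and along the path N4-O5 changes before H5-O9.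

At what place on the stretch does each bond reach the midpoint of its change? Among the bonds between heavy atoms, O5-O3 reaches half of its change at 42% of the stretch of the path in which the bonds change, and N4-O5 reaches half of its change at 58% of that stretch. Among the bonds to hydrogen, H5-O9 reaches half of its change at 80% of that stretch, and O5-H5 reaches half of its change at 86% of that stretch.

Attention turns to H5, between O5 and O9: the point at 98% of the stretch of the path in which the bonds change has an electronic energy at B3LYP-D3(BJ)/def2-SVP in the gas phase of 6.3 kcal/mol below the complex of the two partners, with 1.38 Å for N4-O5 (bond order 1.16), 1.03 Å for H5-O9 (0.66), 1.52 Å for O5-H5 (0.20), 2.28 Å for O5-O3 (0.02).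

From the point at 98% of that stretch the energy has 24.5 kcal/mol yet to fall to the minimum at the product end of the path. The calculation finds a reaction energy that comes to -30.8 kcal/mol between the minima at the two ends of the path, in electronic energy at B3LYP-D3(BJ)/def2-SVP in the gas phase.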